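Which bonds have to be made and broken in `CC(C)(C)[C:2]1=[C:9](C(F)(F)F)[C:6](=[O:8])[C:3](=[O:4])[O:5]1>>CC(C)(C)[C:2]([C:9](C(F)(F)F)=[C:6]=[O:8])=[O:5].[C-:3]#[O+:4]`?

As drawn, from left to right, this step is a loss of carbon monoxide from a furan-2,3-dione to an alpha-oxoketene. Two bonds break, O5-C3 and C3-C6. No new bond joins two atoms that stand apart on the left; every other change in the drawing is a change of bond order between atoms already bonded.

Start with the reactant, `CC(C)(C)[C:2]1=[C:9](C(F)(F)F)[C:6](=[O:8])[C:3](=[O:4])[O:5]1`, a five-membered ring of four carbons and one oxygen. The ring oxygen O5 is bonded to C2 and to C3. C2 carries a tert-butyl group and has a double bond to C9. C9 carries a trifluoromethyl group and is bonded to C6. C6 is a ketone carbon with its oxygen O8 and is bonded to C3. C3 has a double bond to O4, and with O5 it forms a cyclic ester.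

Now the right-hand side, which has two molecules. Cut off from both of its ring neighbours, C3 stays bonded to O4 alone, and this pair is carbon monoxide, `[C-:3]#[O+:4]`. C3-O4 rises to a triple bond, drawn with a formal negative charge on C3 and a formal positive charge on O4.

The other molecule is the open chain `CC(C)(C)[C:2](=[O:5])[C:9](=[C:6]=[O:8])C(F)(F)F`. O5-C2 rises to a double bond, which makes C2 a ketone carbon. C9-C2 drops to a single bond. C6-C9 rises to a double bond, and C6 is drawn with double bonds to C9 and to O8, the ketene unit.

Each reaction energy is taken between the separate, relaxed molecules of the two sides; electronic energies in the gas phase are used throughout; the two levels differ in how the energy is computed, not in the structures: the geometries are those of B3LYP-D3(BJ)/def2-SVP. This step's reaction energy reads 20.9 kcal/mol at B3LYP-D3(BJ)/def2-SVP and 13.0 kcal/mol at ωB97M-V/def2-TZVP, a shift of -7.9 kcal/mol. Within the class, over 350 counted steps, the shift has its median at -8.0 kcal/mol; -8.7 kcal/mol to -6.3 kcal/mol holds eight of ten; among those counted, this step lies inside that span. As to a further step of the class, the class's rule gives that step's reaction energy at ωB97M-V/def2-TZVP as the one at B3LYP-D3(BJ)/def2-SVP less 8.0 kcal/mol, with a margin of 1.7 kcal/mol, that span's farthest reach from its median; such a margin covers the move from one level to the other and says nothing of the error left at the second. Worked on this step, 20.9 kcal/mol less 8.0 kcal/mol makes 12.9 kcal/mol, against 13.0 kcal/mol at ωB97M-V/def2-TZVP; the difference, 0.1 kcal/mol, is inside the margin.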